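`C/[N:7]=[N+:3](\C)[N-:4]C1CC1.[CH:8]#[CH:5]`

Bonds to make: N7-C8 and N4-C5, as drawn in `C/[N:7]=[N+:3](\C)[N-:4]C1CC1.[CH:8]#[CH:5]>>C[N:7]1[N:3](C)[N:4](C2CC2)[CH:5]=[CH:8]1`.

As drawn, from left to right, this step is a 1,3-dipolar cycloaddition of an azimine to an alkyne.

On the left stand two molecules. One is an open chain of three nitrogens, N7, N3 and N4, neutral overall: N3 has a formal plus charge, N4 has a formal minus charge, and N7 is double-bonded to N3. The other is acetylene, with the triple bond C8-C5 and one hydrogen on each carbon. The reacting nitrogens are the chain's ends: N7 carries a methyl group and N4 a cyclopropyl group, a ring of three carbons, while N3 carries the second methyl group. On the right stands one molecule, a neutral five-membered ring running N7, N3, N4, C5, C8 and closing back on N7, with three adjacent nitrogens and two carbons. N7-N3 drops to a single bond. C8-C5 is a double bond on this side, the one multiple bond in the ring. Neither formal charge appears in the product as drawn. No pair of atoms bonded on the left is apart on the right.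

Each reaction energy is taken between the separate, relaxed molecules of the two sides; the two levels differ in how the energy is computed, not in the structures: the geometries are those of B3LYP-D3(BJ)/def2-SVP; electronic energies in the gas phase are used throughout. This step's reaction energy reads -56.6 kcal/mol at B3LYP-D3(BJ)/def2-SVP and -48.9 kcal/mol at B3LYP-D3(BJ)/def2-TZVP: a shift of +7.7 kcal/mol. Within the class, over 413 counted steps, shifts run from +7.8 kcal/mol to +11.4 kcal/mol in eight cases of ten, with a median of +9.5 kcal/mol; this step is among those counted and lies under that span. For a further step of this class, the class's rule gives that step's reaction energy at B3LYP-D3(BJ)/def2-TZVP as the one at B3LYP-D3(BJ)/def2-SVP plus 9.5 kcal/mol, usually to within 1.9 kcal/mol (how far that span reaches from its median); that margin is on the change of level alone. For this step the rule yields -56.6 kcal/mol plus 9.5 kcal/mol, that is -47.1 kcal/mol, against -48.9 kcal/mol at B3LYP-D3(BJ)/def2-TZVP; the difference, 1.8 kcal/mol, is inside the margin; a step beyond the span's end nearer the median can still lie inside the margin, which is the span's longer side.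

How often such an estimate holds was counted on some computed cases of the class; for further cases it may hold less often.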